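`C[C@:2]1(F)[CH:9]=[CH:8][C:6]1=O`

Start with the four-membered ring and what hangs on it. C2 carries a methyl group and a fluorine, and it is bonded to the carbonyl carbon C6. On its other side C2 is joined to C9. C9 and C8 are the two carbons of the ring double bond, each with one hydrogen, and C8 is bonded back to C6. So one ring carbon bears both substituents, and the carbonyl stands right next to it. As drawn, the step runs `C[C@:2]1(F)[CH:9]=[CH:8][C:6]1=O>>C/[C:2](F)=[CH:9]\[CH:8]=[C:6]=O`. As drawn, from left to right, this step is an electrocyclic ring opening of a cyclobutenone to a vinylketene.

Reading the two sides against each other, C6-C2 breaks and the ring is gone. One bond breaks and none forms. C9-C2 rises to a double bond, C8-C9 drops to a single bond, and C6-C8 rises to a double bond. C6 then carries two double bonds, one to C8 and one to oxygen. The methyl group and the fluorine stay on C2, which is now an alkene carbon.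

What I want from a calculation here is the height of that step, and that height belongs to a level of theory. The saddle point and the minima on both sides were optimised at B3LYP-D3(BJ)/def2-SVP in gas phase, and the other levels are single-point energies on those structures. How far does the barrier shift once the dispersion term comes out? What does a change of basis set do to it? How high is it at each level, and what reaction energy goes with each?

Here the level is B3LYP-D3(BJ)/def2-SVP in the gas phase, energies are told in electronic energy and a barrier is measured from the reactant at its lowest located minimum, save where something else is named. Take the dispersion term to begin with: at B3LYP-D3(BJ)/def2-SVP, in electronic energy, the D3(BJ) dispersion term moves the barrier, counted from the reactant at its lowest located minimum, by 0.4 kcal/mol: the two values count as about the same. A change of basis set comes next, and with B3LYP-D3(BJ)/def2-SVP as the reference, B3LYP-D3(BJ)/6-31G(d)//B3LYP-D3(BJ)/def2-SVP moves the barrier, counted from the reactant at its lowest located minimum, by no more than 0.1 kcal/mol, in electronic energy in the gas phase: the two values count as about the same. One basis set remains. With B3LYP-D3(BJ)/def2-SVP as the reference, B3LYP-D3(BJ)/def2-TZVP//B3LYP-D3(BJ)/def2-SVP moves the barrier, counted from the reactant at its lowest located minimum, by no more than 0.7 kcal/mol, in electronic energy in the gas phase: the two values count as about the same.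

How high is the barrier itself at each of these levels? The barrier in electronic energy above the reactant at its lowest located minimum in the gas phase, always with the saddle point and the minima on both sides as optimised at B3LYP-D3(BJ)/def2-SVP, comes to 24.6 kcal/mol at B3LYP-D3(BJ)/def2-SVP, 25.0 kcal/mol at B3LYP/def2-SVP, 24.7 kcal/mol at B3LYP-D3(BJ)/6-31G(d) and 23.9 kcal/mol at B3LYP-D3(BJ)/def2-TZVP.

Now the other end of the step, the open-chain product `C/C(F)=C\C=C=O` set against the ring `C[C@]1(F)C=CC1=O`. For the ring opening the calculation gives a -7.6 kcal/mol reaction energy at B3LYP-D3(BJ)/def2-SVP in the gas phase, in electronic energy, between the reactant and the product, each at its lowest located minimum. In the same sequence of levels, next stands a -8.2 kcal/mol reaction energy at B3LYP/def2-SVP//B3LYP-D3(BJ)/def2-SVP in the gas phase, in electronic energy, between the reactant and the product, each at its lowest located minimum. Then comes a -5.6 kcal/mol reaction energy at B3LYP-D3(BJ)/6-31G(d)//B3LYP-D3(BJ)/def2-SVP in the gas phase, in electronic energy, between the reactant and the product, each at its lowest located minimum. The last entry is a -8.6 kcal/mol reaction energy at B3LYP-D3(BJ)/def2-TZVP//B3LYP-D3(BJ)/def2-SVP in the gas phase, in electronic energy, between the reactant and the product, each at its lowest located minimum.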